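What can be read off the drawings before anything is computed? The trifluoromethoxy member is drawn as `CCC/[C:3](C)=[S+:1]/[O-:4].FC(F)(F)OC[C:2]#[CH:6]>>CCC[C@:3]1(C)[S:1][O:4][C:2](COC(F)(F)F)=[CH:6]1`, and the oxazol-2-yl member as `CCC/[C:3](C)=[S+:1]/[O-:4].c1coc(C[C:2]#[CH:6])n1>>CCC[C@@:3]1(C)[S:1][O:4][C:2](Cc2ncco2)=[CH:6]1`. In both, C3 carries a methyl and a propyl group, and the alkyne end C6 carries a hydrogen. C3-C6 forms, O4-C2 forms, C2-C6 drops from a triple to a double bond, and C3-S1 drops to a single bond. The product ring holds five atoms: C3, S1, O4, C2 and C6. The varied group stands on no reacting atom: a methylene lies between it and C2.

What can a group at that distance do to the alkyne? The forecaster reasoned that the sulfine would donate into the alkyne. It expected the effect of either group to arrive mainly by induction through the methylene. The trifluoromethoxy group should polarize the triple bond toward C2, the carbon that O4 attacks. The forecaster thought the oxazol-2-yl group would pull less strongly and would recover part of this through contact with the sulfine in the transition state. It expected the trifluoromethoxy member to have the lower barrier, and it guessed a figure for the gap between the two.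

Barriers are counted from the separated molecules; unless something else is named they are given in electronic energy, in the gas phase, at ωB97M-V/def2-TZVP//B3LYP-D3(BJ)/def2-SVP. On the direction, the blind forecast that the trifluoromethoxy member would have the lower barrier holds: the barrier in electronic energy above the separated molecules at ωB97M-V/def2-TZVP//B3LYP-D3(BJ)/def2-SVP in the gas phase for the trifluoromethoxy member, 20.7 kcal/mol, is lower than that for the oxazol-2-yl member, 22.8 kcal/mol. The blind forecast of 1.5 kcal/mol for the gap by which the trifluoromethoxy member would lie below the other, both barriers taken in electronic energy above the separated molecules at ωB97M-V/def2-TZVP//B3LYP-D3(BJ)/def2-SVP in the gas phase, came out 0.6 kcal/mol too small, which counts as a hit.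

What, then, separates the two barriers when stated plainly, from one member to the other? The barrier in electronic energy above the separated molecules at ωB97M-V/def2-TZVP//B3LYP-D3(BJ)/def2-SVP in the gas phase of the oxazol-2-yl member lies 2.1 kcal/mol above that of the trifluoromethoxy member.

A barrier alone says nothing about the structure at the top, and a sceptic wants to see that structure. One term needs fixing beforehand: by bond order is meant the Wiberg bond order in the IAO basis, at B3LYP-D3(BJ)/def2-SVP. What has to be known now is how long C3-C6 and O4-C2 are in each member, and how far each has come. The two members are about the same in the C3-C6 distance, the O4-C2 distance, the mean share of their change in bond order that the two forming bonds have made and the synchronicity, all at the transition state.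

Where on the path does each saddle point stand? The transition state is early in both members.

And where does the step end? The reaction energy in electronic energy between the separate, relaxed molecules of the two sides at ωB97M-V/def2-TZVP//B3LYP-D3(BJ)/def2-SVP in the gas phase for the trifluoromethoxy member, -51.7 kcal/mol, and that for the oxazol-2-yl member, -51.0 kcal/mol, are about the same.

One question remains: what do the barriers look like at the level used for the geometries? The barrier in electronic energy above the separated molecules at B3LYP-D3(BJ)/def2-SVP in the gas phase for the trifluoromethoxy member, 10.6 kcal/mol, is lower than that for the oxazol-2-yl member, 12.9 kcal/mol.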